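Student: When people quote "the barrier" for this ring closure, which number do they mean?

Tutor: Start from the bonds in `C[C:6](=[CH2:2])[C:9](F)=[CH2:7].Clc1ccc(C[CH:8]=[O:1])cc1>>C[C:6]1=[C:9](F)[CH2:7][C@H:8](Cc2ccc(Cl)cc2)[O:1][CH2:2]1`: C7-C8 and C2-O1 are the two that have to be made. No pair of bonded atoms comes apart, so what gets broken is only part of a multiple bond. C8-O1 drops to a single bond. C7-C9 drops to a single bond, C6-C2 drops to a single bond, and C9-C6 rises to a double bond. C7 ends up joined to C8 and C2 to O1, so a ring of six atoms closes through O1, C2, C6, C9, C7 and C8. C6 keeps its methyl group, C9 keeps its fluorine, and C8 keeps the benzyl group with chlorine on its aromatic ring. At the transition state the reacting atoms form a ring of six atoms, and the shape is exo.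

The step drawn here, read from left to right, is a hetero-Diels-Alder reaction of a diene with a heterodienophile.

Now to your question. A barrier is a difference between two energies, so a quoted figure needs a stated kind of energy, a stated zero and a stated method. How high does this saddle point lie under one such choice? Does the figure move when the structures stay and only the method changes?

Let us fix a convention: the level is ωB97M-V/def2-TZVP//B3LYP-D3(BJ)/def2-SVP in the gas phase, the energies are given in electronic energy and a barrier is counted from the separated molecules, unless something else is named. For this saddle point, the calculation finds a 23.4 kcal/mol barrier in electronic energy above the separated molecules at ωB97M-V/def2-TZVP//B3LYP-D3(BJ)/def2-SVP in the gas phase.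

Now the structures stay put and the method alone is swapped. Keeping the structures of the saddle point and of the minima on both sides as B3LYP-D3(BJ)/def2-SVP gave them, the barrier in electronic energy above the separated molecules in the gas phase is 17.2 kcal/mol at B3LYP-D3(BJ)/def2-SVP, 15.1 kcal/mol at PBE0-D3(BJ)/def2-SVP, 20.2 kcal/mol at ωB97X-D/def2-SVP and 23.4 kcal/mol at ωB97M-V/def2-TZVP. As a shift, with B3LYP-D3(BJ)/def2-SVP as the reference, PBE0-D3(BJ)/def2-SVP//B3LYP-D3(BJ)/def2-SVP gives a barrier, counted from the separated molecules, that is 2.1 kcal/mol lower, in electronic energy in the gas phase. Likewise, with B3LYP-D3(BJ)/def2-SVP as the reference, ωB97X-D/def2-SVP//B3LYP-D3(BJ)/def2-SVP gives a barrier, counted from the separated molecules, that is 3.0 kcal/mol higher, in electronic energy in the gas phase.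

And where does the step lead? The path ends with a reaction energy that comes to -22.2 kcal/mol in electronic energy between the minima at the two ends of the path at B3LYP-D3(BJ)/def2-SVP in the gas phase. The ring closure also has a reaction energy that comes to -24.7 kcal/mol in electronic energy between the minima at the two ends of the path at ωB97M-V/def2-TZVP//B3LYP-D3(BJ)/def2-SVP in the gas phase.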